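`C[C@@:5]1(c2ccc([N+](=O)[O-])cc2)[CH:4]=[CH:2][CH2:9][S:6]1(=O)=O`

Let us start with what stands around the sulfur. The reactant is a five-membered ring with one sulfur atom in it. S6 carries two oxygens and has a carbon on either side. One neighbour is C5, a quaternary carbon bearing a methyl group and a para-nitrophenyl ring. The other neighbour is C9, a plain methylene. Between these two carbons lie C4 and C2, joined by the ring's double bond, and each of them carries one hydrogen.

Here is the step as drawn: `C[C@@:5]1(c2ccc([N+](=O)[O-])cc2)[CH:4]=[CH:2][CH2:9][S:6]1(=O)=O>>C/[C:5](c1ccc([N+](=O)[O-])cc1)=[CH:4]/[CH:2]=[CH2:9].O=[S:6]=O`. As drawn, from left to right, this step is a cheletropic loss of sulfur dioxide from a 3-sulfolene to a diene.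

We can read the bond changes straight off the two sides. Two bonds break, C5-S6 and C9-S6, and S6 leaves with both of its oxygens. In the diene, C5-C4 rises to a double bond and C2-C9 rises to a double bond, while C4-C2 drops to a single bond. C5 still holds its methyl group and its nitrophenyl ring on the right-hand side, and C9 has become a terminal methylene.

So what is open on this board? Does one stage carry the ring over to the diene and sulfur dioxide, or is there a stop on the way? Where along the path does the transition state lie? How high is the barrier? Do C5-S6 and C9-S6 change together or one after the other? And how do the two ends of the path compare in energy?

We need two conventions in place before we walk the path. The bond orders are of Wiberg's kind, in the IAO basis. Energies are given in electronic energy at B3LYP-D3(BJ)/def2-SVP in the gas phase, unless something else is named, and a barrier is counted from the minimum at the reactant end of the path.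

Now the path itself. The path runs in one stage.

Let us go to the top of the climb and look at the two carbons that still hold S6. At 51% of the stretch of the path in which the bonds change the electronic energy at B3LYP-D3(BJ)/def2-SVP in the gas phase is 18.0 kcal/mol above the minimum at the reactant end of the path, with C5-S6 at 2.47 Å (bond order 0.25), C9-S6 at 2.26 Å (0.37). That gives us our place on the path: the transition state lies at 51% of the stretch of the path in which the bonds change, and judged by how far the bond changes have come, the transition state is central.

The height of this saddle point is our next concern. For the step we have a barrier in electronic energy above the minimum at the reactant end of the path at B3LYP-D3(BJ)/def2-SVP in the gas phase that comes to 18.0 kcal/mol. Beside it we set a barrier in electronic energy above the minimum at the reactant end of the path at ωB97M-V/def2-TZVP//B3LYP-D3(BJ)/def2-SVP in the gas phase that comes to 32.1 kcal/mol.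

We return now to the two bonds at S6 and to the question we put on their sequence. C5-S6 reaches half of its change at 41% of the stretch of the path in which the bonds change, and C9-S6 reaches half of its change at 51% of that stretch.

Beyond the top, we keep our eyes on the same two contacts, out towards the far edge of the stretch. At 97% of the stretch of the path in which the bonds change the electronic energy at B3LYP-D3(BJ)/def2-SVP in the gas phase is 8.1 kcal/mol above the minimum at the reactant end of the path, with C5-S6 at 2.82 Å (bond order 0.05), C9-S6 at 2.84 Å (0.06). The point at 97% of that stretch is not the path's end: its energy stands 9.4 kcal/mol above the minimum at the product end of the path. For the step we have a reaction energy in electronic energy between the minima at the two ends of the path at B3LYP-D3(BJ)/def2-SVP in the gas phase that comes to -1.3 kcal/mol. With the geometries unchanged, a better level, ωB97M-V/def2-TZVP, gives this step a reaction energy of +10.2 kcal/mol. In electronic energy the step is therefore uphill, not downhill.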